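I start from the step as drawn: `Cc1ccc([C@@H:7]([C:2]#[CH:9])[O:6][S:5]C)cc1>>Cc1ccc([CH:7]=[C:2]=[CH:9][S@@:5](C)=[O:6])cc1`. C7 carries a hydrogen, a para-methylphenyl ring, the alkyne carbon C2 and the oxygen O6. O6 is bonded to S5, and S5 carries a methyl group. C9 is the alkyne end and bears one hydrogen.

As drawn, from left to right, this step is a [2,3]-sigmatropic rearrangement of a propargylic sulfenate to an allenyl sulfoxide.

I read the changes off the two sides. C9-S5 forms. C7-O6 breaks. C2-C7 rises to a double bond, and O6-S5 rises to a double bond. The triple bond C9-C2 becomes a double bond. At the saddle point the reacting atoms form a ring of five atoms. That saddle point and the minima on both sides were optimised at B3LYP-D3(BJ)/def2-SVP. Every other level here is a single point on those geometries.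

Two questions are open. How high is the barrier at each level? How far does the number differ from level to level?

Unless something else is named, an energy here is an electronic energy at B3LYP-D3(BJ)/def2-SVP in the gas phase and a barrier is counted from the reactant at its lowest located minimum. At the geometry's own level, the calculation gives a barrier of 18.4 kcal/mol in electronic energy above the reactant at its lowest located minimum at B3LYP-D3(BJ)/def2-SVP in the gas phase. Now I keep the basis set and swap the functional. That single point yields a barrier of 20.4 kcal/mol in electronic energy above the reactant at its lowest located minimum at PBE0-D3(BJ)/def2-SVP//B3LYP-D3(BJ)/def2-SVP in the gas phase. Then I change both functional and basis set. This single point yields a barrier of 22.4 kcal/mol in electronic energy above the reactant at its lowest located minimum at ωB97M-V/def2-TZVP//B3LYP-D3(BJ)/def2-SVP in the gas phase.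

Now the product against the reactant, in the same order of levels. I start with a 2.2 kcal/mol reaction energy in electronic energy between the reactant and the product, each at its lowest located minimum at B3LYP-D3(BJ)/def2-SVP in the gas phase. Next comes a 0.6 kcal/mol reaction energy in electronic energy between the reactant and the product, each at its lowest located minimum at PBE0-D3(BJ)/def2-SVP//B3LYP-D3(BJ)/def2-SVP in the gas phase. The third entry is a -5.6 kcal/mol reaction energy in electronic energy between the reactant and the product, each at its lowest located minimum at ωB97M-V/def2-TZVP//B3LYP-D3(BJ)/def2-SVP in the gas phase.

I return to the barrier and set each single point against the geometry's own level. I take the swapped functional again.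

From B3LYP-D3(BJ)/def2-SVP to PBE0-D3(BJ)/def2-SVP//B3LYP-D3(BJ)/def2-SVP the barrier, counted from the reactant at its lowest located minimum, rises by 2.0 kcal/mol; both barriers are in electronic energy in the gas phase.

Now the level with the other basis set.

From B3LYP-D3(BJ)/def2-SVP to ωB97M-V/def2-TZVP//B3LYP-D3(BJ)/def2-SVP the barrier, counted from the reactant at its lowest located minimum, rises by 4.0 kcal/mol; both barriers are in electronic energy in the gas phase.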